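Student: Which bonds change when this diaminofuran turns into its bicyclic isomer, and what should I keep in mind about the barrier of a step like it?

Tutor: Take the reaction as drawn, `N[c:3]1[cH:1]o[cH:5][c:8]1N>>N[C:3]1=[C:8](N)[C@@H:5]2O[C@@H:1]21`. A class here gathers steps in which the same bonds change; in this step a carbon-carbon bond forms, an aromatic carbon-carbon bond becomes a double bond, two aromatic carbon-carbon bonds become single bonds and two aromatic carbon-oxygen bonds become single bonds; its fellow members are steps that start from one molecule, from a public data set, recomputed here. For the class it counts which bonds change and which of them share an atom, nothing else in the molecule; no member has more than 10 non-hydrogen atoms.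

The bond to be made is C1-C5, joining the two carbons that flank the ring oxygen. No bond breaks outright in the drawing. C8-C5 drops to a single bond, C3-C1 drops to a single bond, and C8-C3 rises to a double bond. The reactant is a five-membered aromatic ring of one oxygen and four carbons, with the carbons in the order C1, C3, C8, C5. C3 and C8 each carry an amino group, and C1 and C5 each carry one hydrogen. In the product, C1, C5 and the oxygen form a new three-membered ring, an epoxide, which shares C1-C5 with a new four-membered carbon ring, a cyclobutene. C1 and C5 each now bear a hydrogen, the oxygen and two ring carbons, and the amino groups of C3 and C8 stand at the two ends of the new double bond.

Measured from the minimum at the reactant end of the path, the two barriers share one level, B3LYP-D3(BJ)/def2-SVP in the gas phase, which also gave geometries and harmonic frequencies; in this class one molecule passes through the saddle point. A barrier with zero-point energy is the electronic barrier plus the change in the energy that vibrations retain at absolute zero. -3.1 kcal/mol: that is the correction of this step, whose barrier is 96.5 kcal/mol in electronic energy and 93.4 kcal/mol with zero-point energy. The class is counted over 57 steps: their median correction is -2.8 kcal/mol, and four in five of them fall between -3.2 kcal/mol and -2.1 kcal/mol; the step told here lies inside that range. With only the electronic barrier of a further step in hand: take off 2.8 kcal/mol, keep 0.7 kcal/mol as margin; at least four of five counted steps lay inside. Here: 93.7 kcal/mol with the median correction, 93.4 kcal/mol by the calculation: 0.3 kcal/mol apart, inside the margin.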